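The forecaster could see the drawn structures, the bonds that change, the level and the medium, and it could see no number from the calculation. The reaction as drawn is `CC(C)/[CH:3]=[S+:1]/[O-:9].C[C:4](C)=[CH2:6]>>CC(C)[C@@H:3]1[S:1][O:9][C:4](C)(C)[CH2:6]1`. The step drawn here, read from left to right, is a 1,3-dipolar cycloaddition of a sulfine (a thiocarbonyl oxide) to an alkene. Partner A is `CC(C)/[CH:3]=[S+:1]/[O-:9]`, which bears S1, C3 and O9, and partner B is `[CH2:6]=[C:4](C)C`, which bears C4 and C6.

In partner A, C3 carries an isopropyl group and a hydrogen, and it is double-bonded to S1, which bears O9. In partner B, C4 carries two methyl groups and is double-bonded to C6, a bare methylene end. Two bonds form, C3-C6 and O9-C4, so a five-membered ring closes, with S1, O9, C4, C6 and C3 around it.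

The forecaster pictured C3 as the nucleophilic end of partner A, probably mistakenly, since in a sulfine that end is usually the oxygen. It reasoned that C6 was the most accessible site for attack by that carbon. The forecaster reasoned that the C3-C6 contact would drive the process. It thought the O9-C4 contact would stay loose because the two methyl groups on C4 would hinder the oxygen and carry the developing positive charge. The forecaster expected the C3-C6 distance to be the shorter and the O9-C4 distance to be considerably longer at the transition state.

The forecaster judged that the sulfine was a moderate dipole and that the alkene had no conjugating group to activate it. It reasoned that closing the ring would cost some of the conjugation of the sulfine. It expected the isopropyl group on C3 to add a further cost at the forming carbon-carbon bond. The forecaster thought that counting from a weakly bound complex would add to the barrier as well. The forecaster reasoned that one advanced bond and one long bond would make the transition state central overall.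

Now to the calculation. The path has a single stage. The optimised saddle point has a C3-C6 distance of 2.19 Å at the transition state, against a C3-C6 distance of 1.54 Å at the product end of the path. The blind forecast of 2.15 Å for C3-C6 at the transition state came out 0.04 Å too short, which counts as a hit. At the other new bond, the structure shows an O9-C4 distance of 2.35 Å, against an O9-C4 distance of 1.45 Å at the product end of the path. The blind forecast of 2.45 Å for O9-C4 at the transition state came out 0.10 Å too long, which counts as a hit.

The next question is how far the bonds have come. Charges are IAO charges and bond orders are Wiberg bond orders in the IAO basis, at B3LYP-D3(BJ)/def2-SVP. At the saddle point the two new bonds have a C3-C6 bond order of 0.39 at the transition state and an O9-C4 bond order of 0.22. In the same structure the partners' own bonds show a C3-S1 bond order of 1.31, a C6-C4 bond order of 1.52 and an S1-O9 bond order of 1.14. C3-C6 stands at 39% of its change in bond order, and O9-C4 stands at 24% of its change in bond order. On average the two forming bonds stand at 32% of their change in bond order. The blind forecast that the transition state would be central does not hold: the transition state is early.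

Energies come next, and barriers are counted from the complex of the two partners; unless something else is named they are given in electronic energy, in the gas phase, at PBE0-D3(BJ)/def2-TZVP//B3LYP-D3(BJ)/def2-SVP. Getting the two partners into their saddle-point shapes costs energy. The electronic distortion energy of partner A at B3LYP-D3(BJ)/def2-SVP in the gas phase, 13.4 kcal/mol, is larger than that of partner B, 7.8 kcal/mol. The calculation sets against that an electronic interaction energy of -14.4 kcal/mol between the two distorted partners at the transition state at B3LYP-D3(BJ)/def2-SVP in the gas phase. On the frontier orbitals, the gap from the HOMO of partner A to the LUMO of partner B at B3LYP-D3(BJ)/def2-SVP, 7.2 eV, is larger than the gap from the HOMO of partner B to the LUMO of partner A at B3LYP-D3(BJ)/def2-SVP, 4.8 eV. The whole step comes with a reaction energy of -31.0 kcal/mol in electronic energy between the minima at the two ends of the path at PBE0-D3(BJ)/def2-TZVP//B3LYP-D3(BJ)/def2-SVP in the gas phase.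

The remaining question is how high the barrier stands. Keeping the structures of the saddle point and of the minima on both sides as B3LYP-D3(BJ)/def2-SVP gave them, the barrier in electronic energy above the complex of the two partners in the gas phase is 14.5 kcal/mol at B3LYP-D3(BJ)/def2-SVP, 17.5 kcal/mol at B3LYP/6-31G(d), 21.1 kcal/mol at M06-2X/def2-TZVP, 18.4 kcal/mol at ωB97X-D/def2-SVP and 18.2 kcal/mol at PBE0-D3(BJ)/def2-TZVP. The blind forecast of 18.0 kcal/mol for the barrier in electronic energy above the complex of the two partners at PBE0-D3(BJ)/def2-TZVP//B3LYP-D3(BJ)/def2-SVP in the gas phase came out 0.2 kcal/mol too low, which counts as a hit.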